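`C[N-:9][N+:7]#[C:6]c1ccc(F)cc1.COC[C:3]#[CH:8]>>COC[c:3]1[n:9](C)[n:7][c:6](-c2ccc(F)cc2)[cH:8]1`

`C[N-:9][N+:7]#[C:6]c1ccc(F)cc1.CCO[C:3]#[CH:8]>>CCO[c:3]1[n:9](C)[n:7][c:6](-c2ccc(F)cc2)[cH:8]1`

Taken from left to right as drawn, the one reaction is a 1,3-dipolar cycloaddition of a nitrile imine to an alkyne and so is the other.

Common to both reactions is the nitrile imine on the left-hand side: a chain of C6, N7 and N9, with a triple bond between C6 and N7, a formal positive charge on N7 and a formal negative charge on N9. C6 carries a para-fluorophenyl group and N9 a methyl group. Its partner on the left-hand side is a terminal alkyne, with a triple bond between C8 and C3; C8 carries hydrogen.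

On the right-hand side of each reaction stands a single molecule, a pyrazole, whose ring of five atoms runs C3, N9, N7, C6, C8. This side has two bonds that the left-hand side lacks: C6-C8 and N9-C3. Gone are the two triple bonds, C6-N7 and C8-C3, whose atom pairs remain joined within the ring, and gone are the formal charges on N7 and N9.

The one group that is changed stands on C3. In the methoxymethyl member a methylene carbon is bonded to C3, and the oxygen, with its methyl group, lies one atom beyond it. In the ethoxy member the oxygen itself is bonded to C3, and the ethyl group lies beyond that oxygen. On the right-hand side the group occupies the same atom, now a ring carbon bonded to N9 and C8; on both sides it sits on an atom whose bonds change.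

The four reaction energies are electronic energies, computed for the gas phase; at neither level is a structure relaxed again: reactants and products stand as optimised at B3LYP-D3(BJ)/def2-SVP; right-hand side less left-hand side, taken between the separate, relaxed molecules of the two sides: that is either member's reaction energy; reaction energies are ranked with their signs, the more negative being the lower, and not ranked at 1.0 kcal/mol or less apart.

At B3LYP/def2-SVP the methoxymethyl member shows a reaction energy of -108.2 kcal/mol, the ethoxy member one of -114.0 kcal/mol, so that the ethoxy member lies 5.8 kcal/mol lower.

At B3LYP-D3(BJ)/def2-SVP, -116.1 kcal/mol is computed as the reaction energy of the methoxymethyl member, -120.4 kcal/mol as that of the ethoxy member; the difference comes to 4.3 kcal/mol, and the lower value belongs to the ethoxy member.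

On paper, the ethoxy member's reaction forwards and the methoxymethyl member's backwards add up to an exchange, whose energy is the ethoxy member's reaction energy less the methoxymethyl member's.

As the level changes, the methoxymethyl member's reaction energy shifts by -7.9 kcal/mol, the ethoxy member's by -6.4 kcal/mol; the difference between the two changes by 1.5 kcal/mol, from -5.8 kcal/mol to -4.3 kcal/mol.

From 136 reactions of this class 114 pairs were formed and counted: one reaction energy shifts by 7.9 kcal/mol and a pair's difference by 0.5 kcal/mol (median sizes); in eight pairs out of ten the difference changes by 1.4 kcal/mol at most; 94 pairs can be ranked at B3LYP/def2-SVP, and at B3LYP-D3(BJ)/def2-SVP the ranking is unchanged in 85, reversed in none and lost, as too close, in 9; this pair is part of that count.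

In the case of one more pair from this class, take the difference as it stands at B3LYP/def2-SVP and use that value at B3LYP-D3(BJ)/def2-SVP: eight pairs out of ten stay within 1.4 kcal/mol; the ranking is kept in 85 of 94 ranked pairs; single reaction energies are shifted at least twice as much, 7.9 kcal/mol against 0.5 kcal/mol in the median; the 1.4 kcal/mol reflects how the differences scatter, not how accurate either level is.

For this pair the rule is off by 1.5 kcal/mol, a miss outside the 1.4 kcal/mol that covers eight pairs in ten; and the ethoxy member keeps the lower reaction energy from B3LYP/def2-SVP to B3LYP-D3(BJ)/def2-SVP.

How often such an estimate holds was counted on some computed cases of the class; for further cases it may hold less often.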